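How does the step `C[C:2](C[C:6](=O)[NH:8]O)=[O:1]>>C[C:2]1([NH:8]O)C[C:6](=O)[O:1]1` run, and how high is its barrier?

Let us read the drawing slowly, because everything else starts from it. On the left, C2 carries a methyl group and a double bond to O1, while C6 carries a double-bonded oxygen and N8. N8 in turn bears one hydrogen and a hydroxy group. A single methylene carbon stands between C2 and C6, so these two carbon atoms are close neighbours in the chain.

Now read the right side in the same way. The methyl group is still on C2, the methylene carbon is still in its place, C6 still has its double-bonded oxygen, and the hydroxy group still sits on N8. What differs is where N8 and O1 are attached. N8 now stands on C2, and O1 bridges C2 and C6. Count round C2, the methylene carbon, C6 and O1, and you get a ring of four atoms. C2 starts with three neighbours and ends with four, whereas C6 has three neighbours on both sides of the arrow.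

So the list of changes is short. N8-C2 forms, C6-O1 forms, N8-C6 breaks, and C2-O1 drops to a single bond. That makes two bonds that form and one that breaks, all in the same step.

Before any numbers, let me tell you how the forecaster reasoned from these structures. The forecaster thought that the ketone oxygen would be a weak donor. It thought that the nitrogen would have its lone pair tied up with the carbonyl on C6, and that this carbonyl would be a poor electrophile. It argued that a four-membered ring would be bought with the loss of a stabilised amide, and it concluded that the climb would be very hard.

The sequence was the next thing to settle. The forecaster pictured O1 closing onto C6 as the natural opening event. It reasoned that this would build a tetrahedral centre at C6, and that the collapse of this centre would expel N8. It expected N8 to swing onto C2 only once C6 was tetrahedral. The forecaster concluded that C6-O1 would change before N8-C2. It expected the path to run in two stages. The forecaster reasoned that the ring product would resemble the saddle point far more than the open reactant would, and it concluded that the transition state would be late.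

Now we can turn to the calculation and follow the path from the reactant end. The level is B3LYP-D3(BJ)/def2-SVP in the gas phase and the energies are given in electronic energy, unless something else is named; a barrier is counted from the minimum at the reactant end of the path. By bond order is meant the Wiberg bond order in the IAO basis, by charge the IAO charge. Three pairs of atoms deserve your eye all the way along: N8 and C2, C6 and O1, N8 and C6. Take them at a point on the climb. 25% into the stretch of the path in which the bonds change, the electronic energy at B3LYP-D3(BJ)/def2-SVP in the gas phase stands at 40.1 kcal/mol above the minimum at the reactant end of the path; N8-C2 is 2.12 Å long (bond order 0.15), C6-O1 is 2.52 Å long (0.02), N8-C6 is 1.49 Å long (0.91).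

Where, then, does the transition state lie? The transition state lies at 62% of the stretch of the path in which the bonds change. The blind forecast that the transition state would be late does not hold: judged by how far the bond changes have come, the transition state is central.

How high is that saddle point? The climb comes out as a barrier in electronic energy above the minimum at the reactant end of the path at B3LYP-D3(BJ)/def2-SVP in the gas phase that comes to 68.7 kcal/mol. Beside it stands a barrier in electronic energy above the minimum at the reactant end of the path at ωB97M-V/def2-TZVP//B3LYP-D3(BJ)/def2-SVP in the gas phase that comes to 64.1 kcal/mol. For the height, the blind forecast of 55.0 kcal/mol for the barrier in electronic energy above the minimum at the reactant end of the path at B3LYP-D3(BJ)/def2-SVP in the gas phase came out 13.7 kcal/mol too low.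

Next comes the question of sequence: do the bonds change together or one after the other? Take the two new bonds in turn. N8-C2 reaches half of its change at 43% of the stretch of the path in which the bonds change, and C6-O1 reaches half of its change at 74% of that stretch. At the transition state, N8-C2 is further along than C6-O1. On the sequence itself, the blind forecast that C6-O1 would change before N8-C2 along the path does not hold: along the path C6-O1 lags behind N8-C2. The forecast that the path would run in two stages does not hold: the path has a single stage.

Now go on to the far side of the saddle point and look at the same three pairs of atoms once more. 98% into the stretch of the path in which the bonds change, the electronic energy at B3LYP-D3(BJ)/def2-SVP in the gas phase stands at 42.7 kcal/mol above the minimum at the reactant end of the path; N8-C2 is 1.46 Å long (bond order 0.96), C6-O1 is 1.45 Å long (0.90), N8-C6 is 2.35 Å long (0.04). The point at 98% of that stretch is not the path's end: its energy stands 19.8 kcal/mol above the minimum at the product end of the path. The step carries a 22.9 kcal/mol reaction energy in electronic energy between the minima at the two ends of the path at B3LYP-D3(BJ)/def2-SVP in the gas phase.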